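`COC[CH:4]=[CH2:9].N#Cc1cccc([C:2](=[O:7])[O:5][OH:8])c1>>COC[C@@H:4]1[CH2:9][O:8]1.N#Cc1cccc([C:2]([OH:7])=[O:5])c1`

`COC(=O)O[CH:4]=[CH2:9].N#Cc1cccc([C:2](=[O:7])[O:5][OH:8])c1>>COC(=O)O[C@H:4]1[CH2:9][O:8]1.N#Cc1cccc([C:2]([OH:7])=[O:5])c1`

The two reactions drawn here belong to one class: read from left to right, each is an epoxidation of an alkene by a peracid (the Prilezhaev reaction).

In the methoxymethyl member and the methoxycarbonyloxy member alike, the oxidant is the same peracid: a benzene ring with a cyano group and, meta to that group, the peracid function. In this function C2 carries the doubly bonded O7 and is joined through O5 to O8, which bears H8. Each alkene has a terminal double bond between C4 and the methylene carbon C9. The changes in the bonds are the same in both members. O8 passes to the alkene: C9-O8 forms, C4-O8 forms and O8-O5 breaks. H8 passes from one oxygen to another: O8-H8 breaks and H8-O7 forms. C9-C4 drops to a single bond, O5-C2 rises to a double bond and C2-O7 drops to a single bond. The one group that differs stands on C4, an atom that gains a bond to O8, and C9 bears hydrogens alone. The alkene of the methoxymethyl member is an allyl methyl ether: C4 bears a methylene carbon, and that carbon bears the methoxy oxygen. The alkene of the methoxycarbonyloxy member is a vinyl methyl carbonate: C4 bears an oxygen, and that oxygen is joined to a carbonyl carbon with a methoxy group. Each reaction gives an epoxide, a three-membered ring of two carbons and one oxygen, with the varied group on a ring carbon. The second product, common to both, is the carboxylic acid with the cyano group in place.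

All barriers here are electronic energies from one level, B3LYP-D3(BJ)/def2-SVP; each structure is the one optimised in the gas phase, and the solvent model is laid on it by a single point; the zero of both barriers is the separated molecules; gaps of 1.0 kcal/mol or less are left uncalled.

The barriers in the gas phase are 10.1 kcal/mol for the methoxymethyl member and 11.2 kcal/mol for the methoxycarbonyloxy member; between the two lies a gap of 1.1 kcal/mol, the methoxymethyl member being the lower.

The methoxymethyl member comes to a barrier of 9.2 kcal/mol in a conductor-like polarizable continuum model of acetonitrile, the methoxycarbonyloxy member to one of 10.3 kcal/mol; the methoxymethyl member's is the lower by 1.1 kcal/mol.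

The methoxymethyl member's barrier moves by -0.9 kcal/mol from the gas phase to the conductor-like model of acetonitrile, the methoxycarbonyloxy member's by -0.9 kcal/mol; the gap, the methoxycarbonyloxy member's barrier less the methoxymethyl member's, stays at +1.1 kcal/mol: no move, to the tenth.

With 539 pairs of 397 reactions of this class counted, the median size of a barrier's move is 1.7 kcal/mol, that of a gap's move 0.5 kcal/mol; 1.3 kcal/mol or less holds for eight of ten gaps; the order that is called in the gas phase, in 380 pairs, stands in the conductor-like model of acetonitrile in 320, is turned round in 3 and is too close to call in 57; this pair is among those counted.

As for a further pair of this class, carry the gap over from the gas phase to the conductor-like model of acetonitrile unchanged and allow 1.3 kcal/mol, which covers eight cases of ten; a single barrier is another matter: its median move, 1.7 kcal/mol, is at least twice the gap's, 0.5 kcal/mol; none of these numbers says how accurate the continuum model is.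

The gap of this pair moves by 0.0 kcal/mol, which lies within the 1.3 kcal/mol of eight in ten; the pair's order holds: the methoxymethyl member has the lower barrier in the gas phase and in the conductor-like model of acetonitrile.

How often such an estimate holds was counted on some computed cases of the class; for further cases it may hold less often.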